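Which groups sit on the reacting atoms here? Read them off the drawing: `FC(F)[c:5]1nc[cH:6][n:3][n:4]1.CC(=O)C(C)(C)[C:8]#[CH:2]>>CC(=O)C(C)(C)[c:8]1[cH:6]cn[c:5](C(F)F)[cH:2]1.[N:3]#[N:4]`. In the ring, C5 carries a difluoromethyl group and C6 a hydrogen; on the alkyne, C2 carries a hydrogen, and C8 a carbon with two methyl groups and an acetyl group. The step drawn here, read from left to right, is a Diels-Alder reaction of a triazine or pyridazine with an alkyne in which dinitrogen leaves in the same kinetic step. From the saddle point the path followed at this level leads down to the aromatic ring and dinitrogen; at the bicyclic adduct's geometry, far below the saddle point, it crosses a nearly flat shelf, falling only a little, without stopping at a minimum: on this path cycloaddition and loss of dinitrogen are one step.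

Now the molecules themselves. What is the ring partner, `FC(F)[c:5]1nc[cH:6][n:3][n:4]1`? It is a six-membered ring with three nitrogens, a triazine. N3 and N4 are neighbours, C5 is bonded to N4, and C6 is bonded to N3. The third nitrogen stands between C5 and an unlabelled ring carbon, and that carbon is bonded to C6. And the other partner, `[CH:2]#[C:8]C(C)(C)C(C)=O`? It is a terminal alkyne, and its triple bond is C2-C8.

Which bonds change? Two bonds form: C5-C2 joins the ring carbon with the difluoromethyl group to the terminal alkyne carbon, and C6-C8 joins the other reacting ring carbon to the inner alkyne carbon. Two bonds break: C5-N4 and N3-C6. What leaves? N3 and N4, still bonded to each other, as dinitrogen, `N#N`, with a triple bond between its two atoms. And C2-C8? Drawn as a triple bond in the alkyne, it ends as a ring bond of the product.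

What is new in that product, `CC(=O)C(C)(C)[c:8]1[cH:6]cn[c:5](C(F)F)[cH:2]1`? You get a six-membered ring with one nitrogen, a pyridine, built from C5, C2, C8, C6, the unlabelled ring carbon and the third nitrogen. Its C2 bears a hydrogen and lies between C5, which bears the difluoromethyl group, and C8, which bears the substituted carbon; C6, next to C8, bears a hydrogen.

Harmonic frequencies, geometries and energies all come from B3LYP-D3(BJ)/def2-SVP; ideal gases, 1 atm each, 298.15 K; both barriers are heights above the separated molecules; throughout this class two molecules meet at the saddle point. A Gibbs free energy of activation adds to the electronic barrier the changes in zero-point energy, thermal enthalpy and, times minus the temperature, entropy. A correction of +15.5 kcal/mol leads from this step's barrier of 13.7 kcal/mol in electronic energy to 29.2 kcal/mol in free energy. +15.3 kcal/mol is the entropy term by itself: where two molecules moved and turned freely, one unit does so at the saddle point, and the rest has become vibration. The corrections of 296 counted steps of the class have a median of +14.1 kcal/mol; four fifths lie from +12.9 kcal/mol to +15.4 kcal/mol; the step told here lies over that range. With 14.1 kcal/mol added, the electronic barrier met the barrier in free energy within 1.3 kcal/mol in at least four of five counted steps; the same serves for a further step of the class. The rule's answer for this step is 27.8 kcal/mol, the calculated barrier 29.2 kcal/mol; they part by 1.4 kcal/mol: outside the margin.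

How often such an estimate holds was counted on some computed cases of the class; for further cases it may hold less often.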